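What has to happen between `CC[CH:4]=[N+:3]=[N-:7]` and `FC(F)(F)[C:6]#[CH:8]` for `CC[C@H:4]1[N:3]=[N:7][CH:8]=[C:6]1C(F)(F)F` to result? Two new bonds are needed: C4-C6 forms, and N7-C8 forms. No bond of either molecule is broken outright. The triple bond C6-C8 drops to a double bond, and the double bond C4-N3 drops to a single bond. C4 carries the ethyl group and C6 the trifluoromethyl group, so in the ring as drawn these two groups stand on neighbouring carbons. The reacting atoms C4, N3, N7, C8 and C6 form a ring of five atoms at the transition state.

That much the drawings tell. They are silent on the height of the saddle point, and here a sceptic has to slow down. How high is the barrier? Above what is it counted, in which kind of energy, and by which method? A number without these four answers is no answer at all, so the convention comes before anything else: the level is ωB97M-V/def2-TZVP//B3LYP-D3(BJ)/def2-SVP in the gas phase and the energies are given in electronic energy, unless something else is named; a barrier is counted from the separated molecules.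

With that fixed, the calculation gives a barrier of 6.6 kcal/mol in electronic energy above the separated molecules at ωB97M-V/def2-TZVP//B3LYP-D3(BJ)/def2-SVP in the gas phase.

Is this the one number that belongs to this saddle point? What do other methods make of the very same geometries? Side by side, with the saddle point and the minima on both sides kept as optimised at B3LYP-D3(BJ)/def2-SVP, the barrier in electronic energy above the separated molecules in the gas phase comes to 2.6 kcal/mol at B3LYP-D3(BJ)/def2-SVP, 6.3 kcal/mol at B3LYP-D3(BJ)/def2-TZVP, 2.1 kcal/mol at PBE0-D3(BJ)/def2-SVP and 6.6 kcal/mol at ωB97M-V/def2-TZVP.

How does each stand against the method that produced the geometries? For the change of basis set alone, set against B3LYP-D3(BJ)/def2-SVP, B3LYP-D3(BJ)/def2-TZVP//B3LYP-D3(BJ)/def2-SVP raises the barrier, counted from the separated molecules, by 3.7 kcal/mol, both in electronic energy in the gas phase. For the change of functional alone, set against B3LYP-D3(BJ)/def2-SVP, PBE0-D3(BJ)/def2-SVP//B3LYP-D3(BJ)/def2-SVP moves the barrier, counted from the separated molecules, by 0.5 kcal/mol, which counts as about the same, both in electronic energy in the gas phase.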